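I begin with the bonds, and they are all in this drawing: `FC(F)(F)c1ccccc1OC1CCN(c2ccc(-c3nn[c:9]([O-:7])s3)nn2)CC1.C=C[CH2:2][Br:4]>>C=C[CH2:2][O:7][c:9]1nnc(-c2ccc(N3CCC(Oc4ccccc4C(F)(F)F)CC3)nn2)s1.[Br-:4]`. O7-C2 forms. C2-Br4 breaks. That makes two bonds to account for, one of each kind. What happens here is an SN2 attack on an alkyl halide by an aryloxide.

Now the neighbours of the reacting atoms. O7 carries the negative charge and sits on C9. C9 belongs to a ring. That ring has five atoms: two carbons, two nitrogens and one sulfur. Its other carbon carries a six-membered ring with two nitrogens. The substrate also holds a piperidine ring and a benzene ring with a trifluoromethyl group. I note those and go on.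

On the other partner, C2 is a methylene carbon. It holds Br4 and a vinyl group. On the right of the drawing, O7 is bonded to both C9 and C2, and Br4 is a bromide ion. So the formal charge sits on O7 on one side and on Br4 on the other.

That leaves me with questions. How long is C2-Br4 in the reactant? What does the saddle point look like? How far has each bond changed there? Which partner gives electrons? What is the barrier?

I take the lengths in turn. The computation finds a C2-Br4 length of 1.98 Å at the start of the path.

And the saddle point? The computed geometry has lengths of 1.94 Å for O7-C2 and 2.63 Å for C2-Br4 in the transition structure. How are O7, C2 and Br4 arranged there? The optimised structure shows O7-C2-Br4 at 165° at the saddle point.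

The new bond needs one more reference. In the product I read an O7-C2 distance of 1.45 Å at the end of the path.

Now the extent of change. One note on terms: Wiberg bond orders and charges were taken from GFN2-xTB. The saddle point carries an O7-C2 bond order of 0.35 in the transition state and a C2-Br4 bond order of 0.37.

What about O7-C9, drawn as a single bond on both sides? Here I find an O7-C9 bond order of 1.39.

Which partner gives electrons? The substrate has given up charge at the transition state, and the allyl bromide has taken up charge at the transition state.

One question remains, and it concerns the energy.

The neural network potential OrbMol v2 yielded coordinates and energies. For this step, energies are gas-phase free energy (low modes after Grimme, at 298 K and 1 atm), counted from the partners' complex, if nothing else is said. I write down a barrier of 19.0 kcal/mol. The path started from one initial conformer. The potential approximates ωB97M-V with def2-TZVPD.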